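Exam question: which bonds change in the step `[CH2:5]=[O+:8][O-:4].FC(F)C1(C(F)F)CCC([OH:1])CC1>>FC(F)C1(C(F)F)CCC([O:1][CH2:5][O:8][OH:4])CC1`, what does its transition state look like, and how high is its barrier?

C5 is a methylene end, doubly bonded to O8, which bears the formal positive charge, and O8 is joined to the terminal O4, which bears the formal negative charge. On the other side, O1 and H1 make up a hydroxyl group on a ring carbon. That ring has six carbon atoms, and the ring carbon opposite the hydroxyl-bearing carbon carries two difluoromethyl groups. Partner A is `[CH2:5]=[O+:8][O-:4]`, which bears O4, C5 and O8, and partner B is `[OH:1]C1CCC(C(F)F)(C(F)F)CC1`, which bears O1 and H1. As drawn, from left to right, this step is an addition of the O-H bond of a single water or alcohol molecule across a carbonyl oxide, computed in the gas phase.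

Two bonds form and one breaks: C5-O1 forms, O4-H1 forms and O1-H1 breaks, while C5-O8 drops to a single bond. How long are these bonds at the saddle point, and how far has each come?

The path starts with O1-H1 at 0.98 Å at the reactant end of the path. The optimised saddle point has 2.05 Å for C5-O1 and 1.54 Å for O4-H1 and 1.05 Å for O1-H1 at the transition state. The product end has C5-O1 at 1.39 Å at the product end of the path and O4-H1 at 0.97 Å. By bond order is meant the Wiberg bond order in the IAO basis, by charge the IAO charge, at B3LYP-D3(BJ)/def2-SVP. In these terms, C5-O1 stands at 29% of its change in bond order at the transition state, O4-H1 stands at 17% of its change in bond order, and O1-H1 stands at 16% of its change in bond order. The same structure shows a bond order of 1.47 for C5-O8. The three forming and breaking bonds have made 21% of their change in bond order on average, and the saddle point is early. Along the path the bonds change in one stage, and along the path O4-H1 and O1-H1 change together.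

Which partner gives electrons on the way to this point? Partner B has given up 0.08 e of charge at the transition state, and partner A has taken up 0.08 e of charge at the transition state. The hydroxyl oxygen starts with -0.57 e on O1 at the reactant end of the path and then carries -0.47 e on O1 at the transition state. Which pairing of frontier orbitals has the narrower gap? The gap from the HOMO of partner B to the LUMO of partner A at B3LYP-D3(BJ)/def2-SVP, 4.8 eV, is smaller than the gap from the HOMO of partner A to the LUMO of partner B at B3LYP-D3(BJ)/def2-SVP, 7.9 eV.

What does it cost to bend each partner into shape? Unless something else is named, an energy here is an electronic energy at ωB97M-V/def2-TZVP on geometries from B3LYP-D3(BJ)/def2-SVP in the gas phase and a barrier is counted from the complex of the two partners. For the two partners, the electronic distortion energy of partner B at B3LYP-D3(BJ)/def2-SVP in the gas phase, 8.0 kcal/mol, is smaller than that of partner A, 11.8 kcal/mol. Set beside these costs is an electronic interaction energy of -24.7 kcal/mol between the two distorted partners at the transition state at B3LYP-D3(BJ)/def2-SVP in the gas phase.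

How high is the step, and where does it end? The calculation gives a 3.1 kcal/mol barrier at ωB97M-V/def2-TZVP//B3LYP-D3(BJ)/def2-SVP in the gas phase, in electronic energy, above the complex of the two partners. The computed end of the step comes with a -42.7 kcal/mol reaction energy at ωB97M-V/def2-TZVP//B3LYP-D3(BJ)/def2-SVP in the gas phase, in electronic energy, between the minima at the two ends of the path.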